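What has to happen in `C[Si](C)(C)O[CH2:9][C:4][O:2]C>>C[Si](C)(C)O/[CH:9]=[CH:4]/[O:2]C`, and what does the barrier of that step come to?

The bond to be made is H9-C4, and the bond to be broken is H9-C9. As drawn, from left to right, this step is a 1,2-shift of hydrogen in a singlet carbene.

Let us read the reactant from its methoxy end. A methyl group sits on O2, and O2 is bonded to C4. C4 is the carbene carbon: as drawn, it has two neighbours, O2 and C9, and it bears no hydrogen. C9 is a saturated carbon with four neighbours: C4, H9, a second hydrogen that carries no label, and the oxygen of a trimethylsilyloxy group. That oxygen links C9 to a silicon atom, and the silicon bears three methyl groups. The drawing holds no ring: the heavy-atom chain runs from the methyl group through O2, C4, C9 and the silyloxy oxygen to silicon, where it branches into the three methyl groups. No atom carries a formal charge.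

Each of the two reacting carbons therefore bears one oxygen. H9 stands on C9, and C9 is the direct neighbour of C4. Neither oxygen changes its neighbours in this step, and the silicon keeps its three methyl groups.

What is new in the product is the H9-C4 bond, and C9-C4 rises to a double bond. C4 now bears the former H9 and the methoxy group, and C9 now bears the unnamed hydrogen and the trimethylsilyloxy group. As drawn, these two oxygen groups lie trans across the double bond.

B3LYP-D3(BJ)/def2-SVP, gas phase, for energies, geometries and harmonic frequencies alike; in this class one molecule passes through the saddle point, and both barriers count from the reactant at its lowest located minimum. The energy that vibrations keep at absolute zero, the zero-point energy, differs between starting point and saddle point: that difference is added. 16.0 kcal/mol in electronic energy, 14.2 kcal/mol with zero-point energy: a correction of -1.8 kcal/mol. 117 reactions counted for the class: a median correction of -2.0 kcal/mol, four in five between -2.6 kcal/mol and -1.6 kcal/mol. Among these reactions a correction of -2.0 kcal/mol brought the electronic barrier to the one with zero-point energy, within a margin of 0.6 kcal/mol, in at least four cases in five. Here: 14.0 kcal/mol with the median correction, 14.2 kcal/mol by the calculation: 0.2 kcal/mol apart, inside the margin.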